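The bonds to be made and broken can be read straight off the drawing: `[CH3:6][OH:8].Fc1cc(F)cc([N:4]=[CH2:1])c1>>[CH2:6]=[O:8].Fc1cc(F)cc([NH:4][CH3:1])c1`. As drawn, from left to right, this step is an uncatalysed transfer of two hydrogens from an alcohol to an imine.

Two bonds form, H6-C1 and H8-N4, and two break, H6-C6 and O8-H8. Two further bonds change their order without being made or broken: C6-O8 rises to a double bond and C1-N4 drops to a single bond.

Start with the alcohol. `[CH3:6][OH:8]` is methanol, and all of it takes part in the change: one carbon, C6, and one oxygen, O8. C6 carries three hydrogens. H6 is the one that moves, and the other two stay on C6 throughout. O8 carries H8 and is otherwise bonded to C6 alone.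

The partner, `[CH2:1]=[N:4]c1cc(F)cc(F)c1`, is an imine with a bare methylene end. C1 carries two hydrogens and is double-bonded to N4, with nothing but hydrogen on that carbon. N4 carries no hydrogen at all, and its one substituent is a six-membered benzene ring. That ring has two fluorines, each meta to N4, and neither fluorine sits on a reacting atom.

Hydrogen H6 travels between the two carbons, C6 and C1, and hydrogen H8 travels between the two heteroatoms, O8 and N4.

What comes out is formaldehyde, `[CH2:6]=[O:8]`, with its new carbon-oxygen double bond, and the secondary amine `[CH3:1][NH:4]c1cc(F)cc(F)c1`. In the amine, C1 is now a methyl carbon bearing the former H6, and N4 now bears the former H8 beside C1 and the difluorinated ring.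

Gas phase, electronic energies, barriers from the separated molecules; the geometries come from B3LYP-D3(BJ)/def2-SVP. This step's barrier reads 17.0 kcal/mol at B3LYP-D3(BJ)/def2-SVP and 23.4 kcal/mol at B3LYP-D3(BJ)/def2-TZVP, a move by +6.4 kcal/mol. The 31 steps of its class computed alike show +6.1 kcal/mol in the median for that change, eight of ten between +5.0 kcal/mol and +7.1 kcal/mol: this step lies inside that span. For a next step of this class computed alike: add the class's median to the barrier at B3LYP-D3(BJ)/def2-SVP and allow for 1.1 kcal/mol: so near the sum came to the barrier at B3LYP-D3(BJ)/def2-TZVP in eight of ten or more of these steps. Held against this step: the sum, 23.1 kcal/mol, lies 0.3 kcal/mol from the barrier at B3LYP-D3(BJ)/def2-TZVP, 23.4 kcal/mol: inside the allowance.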